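Start with the groups on the reacting atoms in `[H]/[N:1]=[C:7](\[O:5][CH:6]=[O:8])[CH:3]=[O:4]`. C7 is the hub of the open chain. It carries the imine nitrogen N1 by a double bond, the aldehyde carbon C3 with its oxygen O4, and the ester-type oxygen O5. O5 in turn holds the formyl carbon C6, whose carbonyl oxygen is O8. N1 has one hydrogen and nothing else besides C7. There is no ring anywhere in this molecule.

The product `[O:8]1[NH:1][C@@H:3]2[O:4][C@H:6]1[O+:5]=[C-:7]2` is a bicycle, and the way there asks a lot of N1. N1-C7 breaks, so the nitrogen leaves the carbon it started on. N1-C3 forms and N1-O8 forms, which puts the nitrogen, still with its hydrogen, between the old aldehyde carbon and the old formyl oxygen. C6-O4 forms, so the aldehyde oxygen becomes the bridge between C3 and C6. C3-O4 drops to a single bond, and C6-O8 drops to a single bond. C7 is left with two neighbours only, C3 and O5, and is drawn with a negative formal charge next to a positive one on O5; C7-O5 rises to a double bond. Both carbonyl groups and the imine are gone, three new bonds are made, and the product is drawn with separated charges.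

Two things are open for anyone who wants to use such a result. How high is the barrier for all these changes in the same step? And how much does that number move when the same geometries are handed to another level?

A word on conventions comes before any energy: what follows is electronic energy at B3LYP-D3(BJ)/def2-SVP in the gas phase wherever nothing else is named, with each barrier counted from the minimum at the reactant end of the path. For the saddle point of this step the calculation gives a 119.6 kcal/mol barrier in electronic energy above the minimum at the reactant end of the path at B3LYP-D3(BJ)/def2-SVP in the gas phase. The bicycle at the other end of the path comes out with a 102.8 kcal/mol reaction energy in electronic energy between the minima at the two ends of the path at B3LYP-D3(BJ)/def2-SVP in the gas phase.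

Now the other levels, beginning with the nearest relative by name. As for the correction term, at B3LYP-D3(BJ)/def2-SVP, in electronic energy, the D3(BJ) dispersion term moves the barrier, counted from the minimum at the reactant end of the path, by 0.1 kcal/mol, which counts as about the same. Going on to the next level, set against B3LYP-D3(BJ)/def2-SVP, M06-2X/def2-TZVP//B3LYP-D3(BJ)/def2-SVP lowers the barrier, counted from the minimum at the reactant end of the path, by 8.3 kcal/mol, both in electronic energy in the gas phase. For the product side this level gives a 94.2 kcal/mol reaction energy in electronic energy between the minima at the two ends of the path at M06-2X/def2-TZVP//B3LYP-D3(BJ)/def2-SVP in the gas phase. For the remaining level, set against B3LYP-D3(BJ)/def2-SVP, ωB97M-V/def2-TZVP//B3LYP-D3(BJ)/def2-SVP lowers the barrier, counted from the minimum at the reactant end of the path, by 9.2 kcal/mol, both in electronic energy in the gas phase. Its figure for the bicycle is a 92.1 kcal/mol reaction energy in electronic energy between the minima at the two ends of the path at ωB97M-V/def2-TZVP//B3LYP-D3(BJ)/def2-SVP in the gas phase. Set side by side for this one saddle point, with the saddle point and the minima on both sides kept as optimised at B3LYP-D3(BJ)/def2-SVP, the barrier in electronic energy above the minimum at the reactant end of the path in the gas phase comes to 119.6 kcal/mol at B3LYP-D3(BJ)/def2-SVP, 119.7 kcal/mol at B3LYP/def2-SVP, 111.2 kcal/mol at M06-2X/def2-TZVP and 110.4 kcal/mol at ωB97M-V/def2-TZVP.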